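Let us put the step on the board: `C[c:3]1o[c:4](C)[cH:5][cH:7]1.CC(=O)OC[CH:9]=[O:6]>>CC(=O)OC[C@@H:9]1[C@:3]2(C)O[C@@:4](C)([CH:5]=[CH:7]2)[O:6]1`. The forecaster thought at once of the ring as a four-atom unit and of the aldehyde carbonyl as the two-atom unit that adds across it. The step drawn here, read from left to right, is a hetero-Diels-Alder reaction of a diene with a heterodienophile. Partner A is `C[c:3]1[cH:7][cH:5][c:4](C)o1`, which bears C3, C4, C5 and C7, and partner B is `CC(=O)OC[CH:9]=[O:6]`, which bears O6 and C9.

Let us walk round the drawing slowly before anyone reaches for a number. In partner A the ring holds one oxygen and four carbons, and C3 and C4 are the two carbons joined to that oxygen. Each of them carries a methyl group. C7 is bonded to C3, C5 is bonded to C4, and C7 and C5 are joined to each other and carry one hydrogen each. In partner B, C9 is the aldehyde carbon, O6 is its oxygen, and C9 carries the acetoxymethyl group. Two bonds form, C3-C9 and C4-O6. On the right-hand side C9-O6 drops to a single bond, C3-C7 and C5-C4 drop to single bonds, and C7-C5 rises to a double bond. C4 ends up bearing two oxygens, O6 and the oxygen of the original ring, and that ring oxygen now bridges C3 and C4.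

Now the forecast, told as it came. The forecaster reasoned that the two methyl groups would make the ring the electron-rich partner. It reasoned that the ester-bearing side chain would pull electron density out of the carbonyl and make C9 the electrophilic site. The forecaster expected C3-C9 to be much further along than C4-O6 at the transition state. It expected C4-O6 to stay clearly the longer of the two distances. The forecaster reasoned that the ring would have to give up its stabilisation on the way to the product. It reasoned that the carbonyl would be a poor partner with no acid to activate it. The forecaster expected both costs to show up in the barrier. It judged that the step would be favourable by a slim margin at best, and it expected a transition state central along the path.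

So we turn to the saddle point itself and take the two forming bonds one at a time. The optimised structure has C3-C9 measuring 1.89 Å at the transition state, and the forecast of 2.05 Å for C3-C9 turned out 0.16 Å too long. Going on to the other end of the path, we reach C3-C9 measuring 1.58 Å at the product end of the path. Back at the saddle point, the carbon-oxygen bond shows C4-O6 measuring 2.02 Å at the transition state. The forecast of 2.45 Å for C4-O6 turned out 0.43 Å too long. The closed ring then brings C4-O6 measuring 1.45 Å at the product end of the path.

How far have the bonds come at the saddle point? We need one convention here: bond orders are Wiberg bond orders in the IAO basis and charges are IAO charges, at B3LYP-D3(BJ)/def2-SVP. The saddle point has C3-C9 with a bond order of 0.58 at the transition state and C4-O6 with a bond order of 0.34. The ring carbons show C7-C5 with a bond order of 1.64, C3-C7 with a bond order of 1.17 and C5-C4 with a bond order of 1.21. The carbonyl of partner B shows C9-O6 with a bond order of 1.34. Measured from end to end of the path, C3-C9 has made 63% of its change in bond order, and C4-O6 has made 39% of its change in bond order. On average the two forming bonds stand at 51% of their change in bond order, with a synchronicity of 0.76 at the transition state. As for the overall look of the saddle point, the blind forecast that the transition state would be central holds: the transition state is central. The path has a single stage.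

That leaves the height of the climb. Unless something else is named, an energy here is an electronic energy at ωB97M-V/def2-TZVP on geometries from B3LYP-D3(BJ)/def2-SVP in the gas phase and a barrier is counted from the separated molecules. The path computed for this step runs through the exo saddle point, though the endo one is lower in energy. What do the two partners pay to reach the saddle point? The electronic distortion energy of partner B at B3LYP-D3(BJ)/def2-SVP in the gas phase, 23.2 kcal/mol, is smaller than that of partner A, 31.2 kcal/mol. The interaction term closes the account: the 31.2 kcal/mol of electronic energy to distort partner A, the 23.2 kcal/mol of electronic energy to distort partner B and the electronic interaction energy of -33.7 kcal/mol between them add up to the barrier of 20.7 kcal/mol in electronic energy above the separated molecules at B3LYP-D3(BJ)/def2-SVP in the gas phase. The figure we carry away for the climb is a barrier of 22.0 kcal/mol above the separated molecules, in electronic energy at ωB97M-V/def2-TZVP//B3LYP-D3(BJ)/def2-SVP in the gas phase. The blind forecast of 27.0 kcal/mol for the barrier in electronic energy above the separated molecules at ωB97M-V/def2-TZVP//B3LYP-D3(BJ)/def2-SVP in the gas phase turned out 5.0 kcal/mol too high.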